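Faced with `COC(=O)[N-:6]/[N+:5](C)=[N:8]/C.C1[CH:7]=[CH:4]1>>COC(=O)[N:6]1[N:5](C)[N:8](C)[C@H:7]2C[C@@H:4]12`, the forecaster pictured the chain N6, N5, N8 as a three-atom dipole closing onto the double bond between C4 and C7. As drawn, from left to right, this step is a 1,3-dipolar cycloaddition of an azimine to an alkene. Partner A is `C/[N:8]=[N+:5](\C)[N-:6]C(=O)OC`, which bears N5, N6 and N8, and partner B is `[CH:4]1=[CH:7]C1`, which bears C4 and C7. The drawing can be read without any calculation. N6 carries the ester group, N5 and N8 each carry a methyl group, and the alkene carbons C4 and C7 sit in a three-membered ring with a methylene group. Two bonds form, N8-C7 and N6-C4, and a five-membered ring closes onto that three-membered ring.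

Three things have to be known before anything can be judged: how long the two new bonds are at the saddle point, how much of the change has happened there, and how high the climb from the complex is. The forecaster judged partner B an exceptionally willing partner because its carbons should rehybridize on reaction. The forecaster assumed that partner A was an electron-rich dipole. From this pairing the forecaster expected an easy climb, with part of the lost freedom of motion already paid in the complex. It expected a transition state with modest bond formation, an early one. The two new bonds should differ in length at that point. The ester group on N6 was thought to spread the electrons there and to shrink the orbital coefficient. With only a methyl group, N8 should be the more nucleophilic end. The forecaster concluded that N8-C7 should be the shorter of the two by a small margin.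

Is there a saddle point to talk about? The optimised structure has a single imaginary frequency of 308i cm-1. N8-C7 makes up 51% of the stretching of the two forming bonds in the imaginary mode, and N6-C4 makes up 49% of the stretching of the two forming bonds in the imaginary mode.

Now the lengths. The saddle point has N8-C7 at 2.21 Å at the transition state, and the forecast of 2.15 Å for N8-C7 came out 0.06 Å too short, which counts as a hit. Across the ring, the same structure shows N6-C4 at 2.33 Å, and the forecast of 2.35 Å for N6-C4 came out 0.02 Å too long, which counts as a hit. Do the two distances differ? N6-C4 at the transition state, 2.33 Å, is longer than N8-C7, 2.21 Å. What do they come to once the ring is finished? The path ends with N8-C7 at 1.45 Å at the product end of the path and N6-C4 at 1.45 Å.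

Distances alone leave open how much bonding has happened, so a second measure is needed. Charges are IAO charges and bond orders are Wiberg bond orders in the IAO basis, at B3LYP-D3(BJ)/def2-SVP. The new bonds stand as N8-C7 with a bond order of 0.28 at the transition state and N6-C4 with a bond order of 0.23. The old bonds of the two partners show N8-N5 with a bond order of 1.39, C7-C4 with a bond order of 1.62 and N5-N6 with a bond order of 1.25. N8-C7 has made 27% of its change in bond order, and N6-C4 has made 23% of its change in bond order. The two forming bonds have made 25% of their change in bond order on average. The blind forecast that the transition state would be early holds: the transition state is early. At the transition state, N8-C7 and N6-C4 are about equally far along, and along the path the bonds change in one stage.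

That leaves the height. Energies are given in free energy (harmonic, 1 atm) at PBE0-D3(BJ)/def2-TZVP//B3LYP-D3(BJ)/def2-SVP in the gas phase, unless something else is named, and a barrier is counted from the complex of the two partners. Over the whole step the calculation gives a -51.0 kcal/mol reaction energy in free energy (harmonic, 1 atm) between the minima at the two ends of the path at PBE0-D3(BJ)/def2-TZVP//B3LYP-D3(BJ)/def2-SVP in the gas phase. And the climb itself? The barrier in free energy (harmonic, 1 atm) above the complex of the two partners in the gas phase, always with the saddle point and the minima on both sides as optimised at B3LYP-D3(BJ)/def2-SVP, comes to 8.8 kcal/mol at B3LYP-D3(BJ)/def2-SVP, 10.8 kcal/mol at B3LYP-D3(BJ)/def2-TZVP, 10.5 kcal/mol at M06-2X/6-31G(d), 13.4 kcal/mol at ωB97X-D/def2-TZVP and 9.3 kcal/mol at PBE0-D3(BJ)/def2-TZVP. The blind forecast of 13.0 kcal/mol for the barrier in free energy (harmonic, 1 atm) above the complex of the two partners at PBE0-D3(BJ)/def2-TZVP//B3LYP-D3(BJ)/def2-SVP in the gas phase came out 3.7 kcal/mol too high.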